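Trust nothing yet but the drawing. The step as drawn is `[CH2:9]=[NH+:8][CH2-:7].C[C:4]#[C:2]c1ccc([N+](=O)[O-])cc1>>C[C:4]1=[C:2](c2ccc([N+](=O)[O-])cc2)[CH2:7][NH:8][CH2:9]1`. Read the left side atom by atom. C9 is a methylene end, joined by a double bond to N8. N8 bears one hydrogen and the formal positive charge. C7 is the other methylene end, joined by a single bond to N8 and bearing the formal negative charge. In the second partner, C4 and C2 share a triple bond. C4 carries a methyl group. C2 carries a benzene ring, and that ring has a nitro group on the carbon opposite the one bonded to C2.

Now check the right side. Two bonds form, C9-C4 and C7-C2. C9-N8 drops to a single bond. C4-C2, triple on the left, is drawn double on the right. The product holds a ring of five atoms, with one nitrogen in it. Walk round that ring: C4, C2, C7, N8, C9, and back to C4. The methyl group stands beside the C9 methylene, and the benzene ring stands beside the C7 methylene. N8 keeps its hydrogen and carries no formal charge on the right. That much is bookkeeping. Heights and timing are still open.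

As drawn, from left to right, this step is a 1,3-dipolar cycloaddition of an azomethine ylide to an alkyne.

Any claim from here on needs its conditions stated: the level is B3LYP-D3(BJ)/def2-SVP in the gas phase, the energies are given in electronic energy and a barrier is counted from the complex of the two partners, unless something else is named. The bond orders are of Wiberg's kind, in the IAO basis and the charges are IAO charges.

Where, then, along the path does the transition state lie? The transition state comes at 21% of the stretch of the path in which the bonds change. What separates C9 from C4 at that spot, and C7 from C2? The point at 21% of the stretch of the path in which the bonds change has an electronic energy at B3LYP-D3(BJ)/def2-SVP in the gas phase of 2.5 kcal/mol above the complex of the two partners, with 2.40 Å for C9-C4 (bond order 0.23), 2.69 Å for C7-C2 (0.13).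

How high is the climb? The climb comes out as a barrier of 2.5 kcal/mol at B3LYP-D3(BJ)/def2-SVP in the gas phase, in electronic energy, above the complex of the two partners. Beside it stands a barrier of 4.3 kcal/mol at ωB97M-V/def2-TZVP//B3LYP-D3(BJ)/def2-SVP in the gas phase, in electronic energy, above the complex of the two partners.

Early or late, this transition state? At the transition state the two forming bonds stand, on average, at 16% of their change in bond order; under 40% counts as early and over 60% as late, so it is early; the per cent of the stretch measures something else, the place on the way.

Do C9-C4 and C7-C2 change together, or one after the other? Along the path C9-C4 changes before C7-C2. Where on the stretch does each bond pass the middle of its change? C9-C4 has made half of its change by 41% of the stretch of the path in which the bonds change, and C7-C2 has made half of its change by 63% of that stretch. Along the path the bonds change in one stage.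

And what lengths and orders do C9-C4 and C7-C2 reach towards the close of the stretch? The point at 96% of the stretch of the path in which the bonds change has an electronic energy at B3LYP-D3(BJ)/def2-SVP in the gas phase of 54.6 kcal/mol below the complex of the two partners, with 1.55 Å for C9-C4 (bond order 0.97), 1.67 Å for C7-C2 (0.89). From the point at 96% of that stretch the energy has 20.7 kcal/mol yet to fall to the minimum at the product end of the path. The calculation gives a reaction energy of -75.3 kcal/mol at B3LYP-D3(BJ)/def2-SVP in the gas phase, in electronic energy, between the minima at the two ends of the path.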